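The bonds at stake in `C/[C:2](=[CH:7]/[C:9](c1cccnc1)=[O:5])[O:1][CH:3]=O>>C[C:2](/[CH:7]=[C:9](/c1cccnc1)[O:5][CH:3]=O)=[O:1]` are O5-C3, which forms, and O1-C3, which breaks. C3 is the carbon of the formyl group. On the left it is attached to O1, the oxygen on C2, and C2 also carries the methyl group. On the right it is attached to O5, the oxygen on C9, and C9 also carries the pyridine ring. C7 stands between C2 and C9, so the two oxygens sit at the two ends of the chain C2, C7, C9. The drawing shows that chain changing in the same step. C2-O1 rises to a double bond and O5-C9 drops to a single bond, while C9-C7 rises to a double bond and C7-C2 drops to a single bond. The step drawn here, read from left to right, is a 1,5-shift of an acyl group between the two oxygens of an enol ester of a 1,3-dicarbonyl compound.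

What does it cost to carry C3 from O1 to O5? What energy separates the two ends of the step? And how far do these numbers differ from one level to another? The saddle point and the minima on both sides were optimised at B3LYP-D3(BJ)/def2-SVP in gas phase, and every further level in this discussion is a single point on those geometries. Unless something else is named, barriers are counted from the reactant at its lowest located minimum and given in electronic energy, in the gas phase, at B3LYP-D3(BJ)/def2-SVP. The calculation finds a barrier that comes to 10.5 kcal/mol in electronic energy above the reactant at its lowest located minimum at B3LYP-D3(BJ)/def2-SVP in the gas phase. For the two minima, the step has a reaction energy that comes to 0.6 kcal/mol in electronic energy between the reactant and the product, each at its lowest located minimum at B3LYP-D3(BJ)/def2-SVP in the gas phase.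

Next comes B3LYP-D3(BJ)/def2-TZVP, which keeps the functional and takes another basis set. The saddle point now stands at a barrier that comes to 10.1 kcal/mol in electronic energy above the reactant at its lowest located minimum at B3LYP-D3(BJ)/def2-TZVP//B3LYP-D3(BJ)/def2-SVP in the gas phase. Reactant and product are separated by a reaction energy that comes to 0.3 kcal/mol in electronic energy between the reactant and the product, each at its lowest located minimum at B3LYP-D3(BJ)/def2-TZVP//B3LYP-D3(BJ)/def2-SVP in the gas phase. What is the shift against the level of the geometry? From B3LYP-D3(BJ)/def2-SVP to B3LYP-D3(BJ)/def2-TZVP//B3LYP-D3(BJ)/def2-SVP the barrier, counted from the reactant at its lowest located minimum, moves by 0.4 kcal/mol: the two values count as about the same; both barriers are in electronic energy in the gas phase.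

Single points at the remaining level, which differs from the first in both functional and basis set, yield a barrier that comes to 13.6 kcal/mol in electronic energy above the reactant at its lowest located minimum at M06-2X/6-311+G(d,p)//B3LYP-D3(BJ)/def2-SVP in the gas phase. For reactant and product, they yield a reaction energy that comes to 0.6 kcal/mol in electronic energy between the reactant and the product, each at its lowest located minimum at M06-2X/6-311+G(d,p)//B3LYP-D3(BJ)/def2-SVP in the gas phase. What shift does this level bring? From B3LYP-D3(BJ)/def2-SVP to M06-2X/6-311+G(d,p)//B3LYP-D3(BJ)/def2-SVP the barrier, counted from the reactant at its lowest located minimum, rises by 3.1 kcal/mol; both barriers are in electronic energy in the gas phase.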